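Which bonds have to be made and broken in `C[c:1]1[cH:3][cH:6]c(=O)o[cH:9]1.O=[N+]([O-])c1ccc([C:8]#[CH:4])cc1>>C[C:1]1=[CH:3][C@H:6]2C(=O)O[C@@H:9]1[CH:4]=[C:8]2c1ccc([N+](=O)[O-])cc1`?

The step drawn here, read from left to right, is a Diels-Alder reaction of a 2-pyrone with an alkyne.

Two bonds have to be made: C6-C8 and C9-C4. Four other bonds change their order and stay in place, so nothing has to be broken outright.

Take the pyrone. It is a six-membered ring that runs C1, C3, C6, a carbonyl carbon, the ring oxygen, C9 and back to C1. C1 bears the methyl group, while C3, C6 and C9 each bear a hydrogen. C6 is bonded to the carbonyl carbon, and C9 is bonded to the ring oxygen. Drawn with alternating bonds, the ring has a double bond at C6-C3 and another at C1-C9, with C3-C1 as the single bond between them. The reacting ends of this four-carbon run are C6 and C9.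

Now the alkyne. Its triple bond is C8-C4. C4 is the terminal carbon and bears a hydrogen. C8 bears a phenyl ring, and that ring carries a nitro group para to C8.

C6 bonds to C8, and C9 bonds to C4. C6-C3 drops to a single bond, and C1-C9 drops to a single bond. C3-C1 rises to a double bond. C8-C4 drops to a double bond.

New in the product is a six-membered ring of carbon atoms, C6, C3, C1, C9, C4 and C8, bridged between C6 and C9 by the carbonyl carbon and the ring oxygen of the pyrone. C6 now bears its hydrogen, C3, the carbonyl carbon and C8; C9 bears its hydrogen, C1, the ring oxygen and C4.

On geometries from B3LYP-D3(BJ)/def2-SVP throughout: electronic energies in the gas phase, with barriers from the separated molecules. This step's barrier is 25.5 kcal/mol at B3LYP/def2-SVP and 15.7 kcal/mol at B3LYP-D3(BJ)/def2-SVP: it moves by -9.8 kcal/mol. Its class, 77 steps computed alike, has a median of -10.0 kcal/mol for that change, with eight of ten from -11.0 kcal/mol to -8.9 kcal/mol: this step lies inside that span. A next step of this class computed alike: its barrier at B3LYP/def2-SVP plus the class's median, give or take 1.1 kcal/mol, is what to expect at B3LYP-D3(BJ)/def2-SVP: it held in eight of ten or more of these steps. On this step itself 25.5 kcal/mol with the median added gives 15.5 kcal/mol, 0.2 kcal/mol from the 15.7 kcal/mol at B3LYP-D3(BJ)/def2-SVP: within that allowance; without the median added the miss is 9.8 kcal/mol; this step is one of the 77 steps counted.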